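Right, structures first. The step as drawn is `[CH:1]#[N+:7][S-:5].CN(C)[C:8]#[N:3]>>CN(C)[c:8]1[s:5][n:7][cH:1][n:3]1`.

I take the left partner. It has three heavy atoms. C1 carries one hydrogen and is bonded to N7. N7 stands in the middle and holds the formal plus charge. S5 is bonded to N7 and holds the formal minus charge. C1 and S5 are the two ends of that chain.

Now the right partner. Two methyl groups sit on the amine nitrogen, and that nitrogen is bonded to C8. So C8 bears the dimethylamino group. N3 is the bare end of the triple bond to C8.

As drawn, from left to right, this step is a 1,3-dipolar cycloaddition of a nitrile sulfide to a nitrile.

I read the new bonds off the drawing. C1-N3 forms. S5-C8 forms. That makes two new bonds, and I commit to that list. The product ring has five atoms. In it, C8 stands between S5 and N3, and C1 stands between N7 and N3. S5 stays bonded to N7. C1 keeps its hydrogen, and the dimethylamino group stays on C8. C1-N7 and N3-C8 are drawn as triple bonds on the left and as ring bonds on the right.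

The drawing leaves two things open: where the transition state lies, and how the two new bonds change relative to each other. Two conventions come in here. What follows is electronic energy at B3LYP-D3(BJ)/def2-SVP in the gas phase wherever nothing else is named, with each barrier counted from the complex of the two partners. By bond order is meant the Wiberg bond order in the IAO basis.

Where does the transition state lie? The transition state lies at 22% of the stretch of the path in which the bonds change. The atoms to watch there are C1 and N3, then S5 and C8. At 22% of the stretch of the path in which the bonds change the electronic energy at B3LYP-D3(BJ)/def2-SVP in the gas phase is 12.4 kcal/mol above the complex of the two partners, with C1-N3 at 1.91 Å (bond order 0.40), S5-C8 at 3.03 Å (0.14).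

Now I want the height of that climb. In the calculation the climb comes out as a barrier in electronic energy above the complex of the two partners at B3LYP-D3(BJ)/def2-SVP in the gas phase that comes to 12.4 kcal/mol. Beside it stands a barrier in electronic energy above the complex of the two partners at ωB97M-V/def2-TZVP//B3LYP-D3(BJ)/def2-SVP in the gas phase that comes to 14.0 kcal/mol.

How far have the bond changes come at the transition state? Judged by how far the bond changes have come at the transition state, 21% on average (under 40% early, over 60% late), the transition state is early; the per cent of the stretch says where it lies on the way, which is another measure.

Do C1-N3 and S5-C8 change together or one after the other? Along the path C1-N3 changes before S5-C8.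

At which point is each of them half changed? C1-N3 is half changed at 32% of the stretch of the path in which the bonds change. S5-C8 is half changed at 63% of that stretch.

The path has a single stage.

I turn to C1-N3 and S5-C8 once more. At 74% of the stretch of the path in which the bonds change the electronic energy at B3LYP-D3(BJ)/def2-SVP in the gas phase is 19.2 kcal/mol below the complex of the two partners, with C1-N3 at 1.40 Å (bond order 1.11), S5-C8 at 2.32 Å (0.68). At 74% of that stretch the path is not yet at its end: the energy there lies 33.8 kcal/mol above the minimum at the product end of the path. The calculation gives a reaction energy of -53.0 kcal/mol in electronic energy between the minima at the two ends of the path at B3LYP-D3(BJ)/def2-SVP in the gas phase.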